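Which bonds change in `C=C/[CH:3]=[N+:6](/C)[O-:5].COC[C:9]#[N:1]>>C=C[C@@H:3]1[N:6](C)[O:5][C:9](COC)=[N:1]1`, and how high is the barrier of this step? In the first molecule, C3 carries one hydrogen and a vinyl group and is joined by a double bond to N6. N6 carries a methyl group and O5, and the formal charges as drawn are plus on N6 and minus on O5. In the second molecule, C9 carries a methoxymethyl group and is joined by a triple bond to N1, which bears no substituent. A methylene carbon stands between C9 and the ether oxygen of that group. The carbon-carbon double bond of the vinyl group and the ether oxygen are drawn unchanged on both sides of the reaction. As drawn, from left to right, this step is a 1,3-dipolar cycloaddition of a nitrone to a nitrile. Two bonds form in the same step: C3-N1, which joins the carbon end of the nitrone to the nitrogen of the nitrile, and O5-C9, which joins the oxygen end of the nitrone to the carbon of the nitrile. C3-N6 drops to a single bond, and N1-C9 drops to a double bond. N6-O5 is drawn as a single bond on both sides. At the saddle point the reacting atoms C3, N6, O5, C9 and N1 form a ring of five atoms. What is new in the product `C=C[C@H:3]1[N:1]=[C:9](COC)[O:5][N:6]1C` is a five-membered ring, in which C3 is a stereocentre bearing the vinyl group and its hydrogen, C9 bears the methoxymethyl group, and N6 and O5 carry no formal charge. Electronic energies in the gas phase, barriers from the separated molecules; both levels on geometries from B3LYP-D3(BJ)/def2-SVP. Between B3LYP-D3(BJ)/def2-SVP and B3LYP-D3(BJ)/def2-TZVP this step's barrier moves by +4.9 kcal/mol: from 11.3 kcal/mol to 16.2 kcal/mol. Eight of ten of the 51 steps of its class computed alike show a move between +4.2 kcal/mol and +5.5 kcal/mol, with a median of +4.9 kcal/mol: this step lies inside that span. The barrier at B3LYP-D3(BJ)/def2-SVP with the class's median added came within 0.7 kcal/mol of the barrier at B3LYP-D3(BJ)/def2-TZVP in eight of ten or more of these steps: allow for as much on a next step of the class. On this step itself 11.3 kcal/mol with the median added gives 16.2 kcal/mol, 0.0 kcal/mol from the 16.2 kcal/mol at B3LYP-D3(BJ)/def2-TZVP: within that allowance; without the median added the miss is 4.9 kcal/mol; this step is one of the 51 steps counted.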